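Which groups sit on or next to the reacting atoms in `O=[C:4]=[CH:8]Br.C1C[CH:1]=[CH:7]O1>>O=[C:4]1[C@H:8](Br)[C@H:1]2CCO[C@@H:7]12`?

The step drawn here, read from left to right, is a [2+2] cycloaddition of a ketene with an alkene to a cyclobutanone.

The left side holds two molecules. One is bromoketene: C4 is its carbonyl carbon, and C8, joined to C4 by a double bond, carries the bromine. The other is a dihydrofuran, a five-membered ring with one oxygen atom. Its double bond joins C7 and C1. C7 bears the ring oxygen, and C1 bears a ring methylene group.

What stands on the right side? One molecule, a bicyclic ketone in which a four-membered ring and a five-membered ring share a bond. The ketone's ring runs through C4, C8, C1 and C7.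

Which bonds are new? C8-C1 forms, joining the bromine-bearing carbon to the carbon next to the ring methylene. C4-C7 forms, joining the carbonyl carbon to the carbon that bears the ring oxygen.

Which bonds are gone? The drawing breaks none outright: C8-C4 drops to a single bond, and C7-C1 drops to a single bond.

A reaction energy here is the product side's energy less the reactant side's, taken between the separate, relaxed molecules of the two sides; a single level serves throughout, B3LYP-D3(BJ)/def2-SVP in the gas phase, for geometries and harmonic frequencies too; in this class two molecules become one; each species counts as an ideal gas at 1 atm, 298.15 K.

This step's reaction energy is -29.5 kcal/mol in electronic energy and -12.6 kcal/mol in free energy: a correction of +16.9 kcal/mol.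

By itself the entropy term is +14.1 kcal/mol: of two molecules' translation and rotation only one molecule's is left in the product; the remaining +2.8 kcal/mol of the correction comes from zero-point energy and thermal enthalpy.

Over all 22,021 computed steps in which two molecules become one, whatever their class, none larger than 28 non-hydrogen atoms, the corrections centre on a median of +18.1 kcal/mol, with four in five between +16.1 kcal/mol and +19.7 kcal/mol; without a class to go by, the estimate is the electronic reaction energy plus 18.1 kcal/mol, give or take 2.0 kcal/mol. That margin comes from the classes counted, most of them cycloadditions, and does not hold for every class: many steps that join two molecules add only about 15 kcal/mol.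

The 85 steps counted for this class have their median correction at +17.1 kcal/mol, and four in five of the corrections lie between +16.0 kcal/mol and +18.3 kcal/mol; the step told here stands inside that range.

For a further step of the class: add 17.1 kcal/mol to its electronic reaction energy to obtain the one in free energy; margin 1.2 kcal/mol, that range's farthest reach from its median; both margins are on the correction between the two kinds of energy, neither on the level's own error.

For this step the coarser estimate is -11.4 kcal/mol, the computed value -12.6 kcal/mol: 1.2 kcal/mol away, inside the coarser rule's margin of 2.0 kcal/mol.

The class's rule on this step: -29.5 kcal/mol plus 17.1 kcal/mol gives -12.4 kcal/mol, 0.2 kcal/mol from the computed -12.6 kcal/mol, inside the class's margin of 1.2 kcal/mol; here the class's rule comes nearer.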